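`C[C:4](=O)[N+:1](N)([O-:8])[CH2:7]C`

C7-O8 forms and C7-N1 breaks. You find both sets of labels in this reaction: `C[C:4](=O)[N+:1](N)([O-:8])[CH2:7]C>>C[C:4](=O)[N:1](N)[O:8][CH2:7]C`. A carbon-oxygen bond forms and a carbon-nitrogen bond breaks: this step and the other members of its class, steps that start from one molecule, taken from a public data set and computed anew, share this pattern of bonds. Membership goes by the changing bonds and by which of them share an atom, not by what else the molecule bears; the largest member has 10 non-hydrogen atoms. Now look at the reactant with me. What sits on N1? You count four neighbours: an amino nitrogen, the carbonyl carbon C4 of an acetyl group, the oxygen O8 and the methylene carbon C7 of an ethyl group. N1 carries a formal positive charge. O8 is bonded to N1 alone and carries a formal negative charge, which leaves the molecule neutral overall with the two charges on adjacent atoms. And C7? It bears two hydrogens and a methyl carbon, and its fourth bond runs to N1. You will find no ring anywhere in this drawing. What has to happen, then? C7-N1 breaks, and C7-O8 is the new bond, with C7 changing partner between two atoms that are bonded to each other. In the product O8 carries the ethyl group as an ethoxy oxygen, N1 has three neighbours, and neither atom bears a formal charge. On geometries from B3LYP-D3(BJ)/def2-SVP throughout: electronic energies in the gas phase, with barriers from the minimum at the reactant end of the path. 55.2 kcal/mol at M06-2X/def2-TZVP, 53.0 kcal/mol at ωB97M-V/def2-TZVP: this step's barrier moves by -2.2 kcal/mol between the two. Over 145 steps of the class, computed alike, that change has a median of -2.1 kcal/mol; its middle eight tenths run from -3.2 kcal/mol to +0.1 kcal/mol: this step lies inside that span. The class's median move, -2.1 kcal/mol, is smaller than the allowance, so it is the allowance that counts; for a next step of this class computed alike, add the class's median to its barrier at M06-2X/def2-TZVP and allow 2.2 kcal/mol either way for the barrier at ωB97M-V/def2-TZVP: the sum lay that near in eight of ten or more of the steps counted. Left as it stands, this step's 55.2 kcal/mol at M06-2X/def2-TZVP lies 2.2 kcal/mol from its barrier at ωB97M-V/def2-TZVP; the sum with the median, 53.1 kcal/mol, is 0.1 kcal/mol off, within the allowance. This step belongs to the 145 steps counted.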